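Question: which bonds change in `[OH+]=C([CH:2]=[CH2:9])/[C:5](C(F)(F)F)=[CH:7]/[c:8]1ccccc1>>OC1=[C:5](C(F)(F)F)[C@@H:7]([c:8]2ccccc2)[CH2:9][CH+:2]1`, where does the transition state lie, and how high is the barrier?

A protonated carbonyl group carries two alkene arms. One arm is a plain vinyl group: C2 stands next to the carbonyl carbon, and C9 is a bare methylene end. The other arm has the trifluoromethyl group on C5 and, on C7, the phenyl ring, attached through C8. The step drawn here, read from left to right, is a Nazarov cyclisation.

One bond forms: C9-C7 joins the ends of the two arms. No bond between two atoms is lost outright. C9-C2 drops to a single bond, and C5-C7 drops to a single bond. The product is a five-membered ring. Its formal positive charge stands on C2, whereas the reactant has it on oxygen, and its hydroxyl group stands on a carbon double-bonded to C5.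

Two questions stay open. How far has each bond come at the saddle point, and does charge gather at either end of the new bond? The charges are IAO charges and the bond orders are of Wiberg's kind, in the IAO basis, at B3LYP-D3(BJ)/def2-SVP. The optimised structure, with a single imaginary frequency of 472i cm-1, has C9-C7 measuring 1.96 Å at the transition state and C9-C7 with a bond order of 0.51. The ring bond ends up as C9-C7 measuring 1.54 Å at the product end of the path. C9-C7 has covered 51% of the way to its product bond order at the transition state. Of the two drawn double bonds, the saddle point has C9-C2 with a bond order of 1.40 and C5-C7 with a bond order of 1.19. The link to the phenyl ring stands at C7-C8 with a bond order of 1.13. For the methylene end, the calculation shows a charge of -0.18 e on C9 at the reactant end of the path and a charge of -0.21 e on C9 at the transition state. The phenyl-bearing end has a charge of 0.00 e on C7 at the reactant end of the path and a charge of -0.04 e on C7 at the transition state.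

Where does this point lie between reactant and product? The transition state is central, and the path has a single stage.

How high is the climb, and where does the step end? What follows is free energy (low modes after Grimme, 1 M) at ωB97M-V/def2-TZVP on geometries from B3LYP-D3(BJ)/def2-SVP in the gas phase wherever nothing else is named, with each barrier counted from the reactant at its lowest located minimum. The climb comes out as a barrier in free energy (low modes after Grimme, 1 M) above the reactant at its lowest located minimum at ωB97M-V/def2-TZVP//B3LYP-D3(BJ)/def2-SVP in the gas phase that comes to 17.4 kcal/mol. The step closes with a reaction energy in free energy (low modes after Grimme, 1 M) between the separate, relaxed molecules of the two sides at ωB97M-V/def2-TZVP//B3LYP-D3(BJ)/def2-SVP in the gas phase that comes to 5.3 kcal/mol.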